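`c1csc([C:8]#[N+:7][O-:2])c1.CO[C:5](C)=[CH2:3]`

Five atoms make up the ring in which the bonds change: C8, N7 and O2 on one partner, C3 and C5 on the other, as the drawing shows: `c1csc([C:8]#[N+:7][O-:2])c1.CO[C:5](C)=[CH2:3]>>CO[C@:5]1(C)[C:8](c2cccs2)=[N:7][O:2][CH2:3]1`. C8 carries the sulfur-containing ring. C5 carries a methoxy group and a methyl group, and C3 is the methylene end of the alkene. The new bonds are C8-C5 and O2-C3, while C5-C3 drops to a single bond and C8-N7 drops from a triple to a double bond. The product holds a ring of five atoms, closed through those two new bonds.

The step drawn here, read from left to right, is a 1,3-dipolar cycloaddition of a nitrile oxide to an alkene.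

A chemist planning this reaction wants one figure for the barrier and meets several for the same saddle point. How high is it in bare electronic energy? What becomes of that figure on the way to free energy? And how far does it move when the same geometries go to other methods?

The level is ωB97M-V/def2-TZVP//B3LYP-D3(BJ)/def2-SVP in the gas phase, the energies are given in electronic energy and a barrier is counted from the separated molecules, unless something else is named. The calculation gives a barrier of 19.3 kcal/mol at ωB97M-V/def2-TZVP//B3LYP-D3(BJ)/def2-SVP in the gas phase, in electronic energy, above the separated molecules. With the zero-point correction included, the step shows a barrier of 20.0 kcal/mol at ωB97M-V/def2-TZVP//B3LYP-D3(BJ)/def2-SVP in the gas phase, in electronic energy with zero-point energy, above the separated molecules.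

The enthalpy of activation is the heat taken up at constant pressure in bringing the starting molecules to the saddle point, with their vibrational and thermal energy included. This step has a barrier of 19.5 kcal/mol at ωB97M-V/def2-TZVP//B3LYP-D3(BJ)/def2-SVP in the gas phase, in enthalpy, above the separated molecules.

Next on the list is free energy, and the harmonic treatment of the vibrations yields a barrier of 33.0 kcal/mol at ωB97M-V/def2-TZVP//B3LYP-D3(BJ)/def2-SVP in the gas phase, in free energy (harmonic, 1 atm), above the separated molecules. The low modes can be handled another way, and the step then shows a barrier of 33.7 kcal/mol at ωB97M-V/def2-TZVP//B3LYP-D3(BJ)/def2-SVP in the gas phase, in free energy (low modes after Grimme, 1 atm), above the separated molecules. A chemist working with concentrations thinks in another standard state, and the harmonic treatment there comes to a barrier of 31.1 kcal/mol at ωB97M-V/def2-TZVP//B3LYP-D3(BJ)/def2-SVP in the gas phase, in free energy (harmonic, 1 M), above the separated molecules. With the low modes handled as before, that same standard state has a barrier of 31.8 kcal/mol at ωB97M-V/def2-TZVP//B3LYP-D3(BJ)/def2-SVP in the gas phase, in free energy (low modes after Grimme, 1 M), above the separated molecules.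

Now the energy goes back to the electronic kind, the geometries stay put, and only the method changes. How much does the barrier move? With the saddle point and the minima on both sides kept as optimised at B3LYP-D3(BJ)/def2-SVP, the barrier in electronic energy above the separated molecules in the gas phase comes to 14.2 kcal/mol at B3LYP-D3(BJ)/def2-SVP, 17.4 kcal/mol at B3LYP-D3(BJ)/def2-TZVP, 17.5 kcal/mol at M06-2X/6-31G(d), 14.9 kcal/mol at PBE0-D3(BJ)/def2-SVP and 19.3 kcal/mol at ωB97M-V/def2-TZVP. Each of these can be read against the method that made the geometries. Taking them one at a time, set against B3LYP-D3(BJ)/def2-SVP, B3LYP-D3(BJ)/def2-TZVP//B3LYP-D3(BJ)/def2-SVP raises the barrier, counted from the separated molecules, by 3.2 kcal/mol; both barriers are in electronic energy in the gas phase. Next, set against B3LYP-D3(BJ)/def2-SVP, M06-2X/6-31G(d)//B3LYP-D3(BJ)/def2-SVP raises the barrier, counted from the separated molecules, by 3.3 kcal/mol; both barriers are in electronic energy in the gas phase. Last, set against B3LYP-D3(BJ)/def2-SVP, PBE0-D3(BJ)/def2-SVP//B3LYP-D3(BJ)/def2-SVP moves the barrier, counted from the separated molecules, by 0.7 kcal/mol: the two values count as about the same; both barriers are in electronic energy in the gas phase.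

Where does the step lead? The ring closes with a reaction energy of -29.0 kcal/mol at B3LYP-D3(BJ)/def2-SVP in the gas phase, in electronic energy, between the minima at the two ends of the path. The step ends with a reaction energy of -38.9 kcal/mol at ωB97M-V/def2-TZVP//B3LYP-D3(BJ)/def2-SVP in the gas phase, in electronic energy, between the minima at the two ends of the path.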